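`Oc1cc[nH:3]c1[NH2:7]`

At the reacting atoms the drawing shows a ring nitrogen, N3, that carries its own hydrogen, H3, and, on the ring carbon next to it, an amino group with its nitrogen N7: `Oc1cc[nH:3]c1[NH2:7]>>Oc1cc[n:3][c-]1[NH3+:7]`. The bonds that change in this step: a hydrogen-nitrogen bond forms and a hydrogen-nitrogen bond breaks; the members of its class, steps that start from one molecule, drawn from two public data sets and recomputed here, share this pattern. In the steps of one class the same bonds change and the same ones share an atom; the members have at most 10 non-hydrogen atoms. Reading this as a synthetic chemist, I see in the reactant, `[NH2:7]c1[nH:3]ccc1O`, a neutral molecule built on a five-membered ring of four carbons and one nitrogen. The carbon that bears N7 is bonded to N3 on one side and, on the other, to a ring carbon with a hydroxyl group. The two remaining ring carbons carry one hydrogen each and complete the ring back to N3. N7 starts with two hydrogens and a single bond to its ring carbon; N3 starts with H3 and its two ring carbons. The two nitrogens are not bonded to each other: one ring carbon stands between them, and each is joined to it directly. That carbon is the link across which H3 changes partner. Two bonds change, and H3 is in both of them: N3-H3 breaks and N7-H3 forms in the same step. The product, `[NH3+:7][c-]1[n:3]ccc1O`, is drawn with formal charges: N7 now bears three hydrogens and a formal positive charge, N3 bears no hydrogen, and the ring carbon between them bears a formal negative charge. The two barriers are taken from the minimum at the reactant end of the path; one level serves throughout, B3LYP-D3(BJ)/def2-SVP, for geometries and harmonic frequencies too; free energies are for an ideal gas at 1 atm, 298.15 K; in this class one molecule passes through the saddle point. A Gibbs free energy of activation adds to the electronic barrier the changes in zero-point energy, thermal enthalpy and, times minus the temperature, entropy. This step's barrier goes from 51.9 kcal/mol in electronic energy to 49.2 kcal/mol in free energy: by -2.7 kcal/mol. 60 of this class's steps give a median correction of -3.3 kcal/mol; their middle four fifths span -4.0 kcal/mol to -2.1 kcal/mol; the step told here lies inside that range. With only the electronic barrier of a further step in hand: take off 3.3 kcal/mol, keep 1.2 kcal/mol as margin; at least four of five counted steps lay inside. What the median correction gives here, 48.6 kcal/mol, misses the computed 49.2 kcal/mol by 0.6 kcal/mol: inside the margin.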